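Let us begin with what is drawn on the board: `FC(F)(F)[C:2]#[N+:8][O-:7].C[C:5](C)=[S:1]>>C[C:5]1(C)[O:7][N:8]=[C:2](C(F)(F)F)[S:1]1`. On the left we have `FC(F)(F)[C:2]#[N+:8][O-:7]`. C2 carries the trifluoromethyl group and is drawn triply bonded to N8, N8 bears a formal positive charge, and O7, at the far end of the chain, bears a formal negative charge. Next to it stands `C[C:5](C)=[S:1]`, in which C5 carries two methyl groups and is doubly bonded to S1, and S1 has no other neighbour.

As drawn, from left to right, this step is a 1,3-dipolar cycloaddition of a nitrile oxide to a thiocarbonyl group.

Now we read across the arrow. Two bonds form, C2-S1 and O7-C5. S1-C5 drops to a single bond, and C2-N8, drawn triple on the left, is drawn double on the right. The molecule on the right, `C[C:5]1(C)[O:7][N:8]=[C:2](C(F)(F)F)[S:1]1`, holds a ring of five atoms. Going round it we meet S1, C2, N8, O7 and C5. C2 keeps its trifluoromethyl group and now stands between N8 and S1, while C5 keeps both methyl groups and stands between O7 and S1. The formal charges on N8 and O7 are gone from the drawing.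

Two conventions go on the board now. For the energies, unless something else is named, an energy here is an electronic energy at B3LYP-D3(BJ)/def2-SVP in the gas phase and a barrier is counted from the complex of the two partners. For the bonds, by bond order is meant the Wiberg bond order in the IAO basis, by charge the IAO charge.

Let us put our fingers on S1 and C2, and on O7 and C5, and follow the path from the left. 26% of the way along the stretch of the path in which the bonds change, the electronic energy at B3LYP-D3(BJ)/def2-SVP in the gas phase lies 7.7 kcal/mol above the complex of the two partners; C2-S1 measures 2.42 Å (bond order 0.26), O7-C5 measures 2.63 Å (0.12).

Where does the transition state lie? The transition state comes at 28% of the stretch of the path in which the bonds change.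

And how high is it? The climb comes out as a barrier of 7.7 kcal/mol above the complex of the two partners, in electronic energy at B3LYP-D3(BJ)/def2-SVP in the gas phase. Right beside it we write a barrier of 9.8 kcal/mol above the complex of the two partners, in electronic energy at ωB97M-V/def2-TZVP//B3LYP-D3(BJ)/def2-SVP in the gas phase.

How far have the two forming bonds come at the transition state? At the transition state the two forming bonds stand, on average, at 21% of their change in bond order; under 40% counts as early and over 60% as late, so it is early; the per cent of the stretch measures something else, the place on the way.

Do C2-S1 and O7-C5 change together, or one after the other? Along the path O7-C5 lags behind C2-S1. Along the path the bonds change in one stage. Each new bond has its own mark on the way: C2-S1 is half changed at 43% of the stretch of the path in which the bonds change, and O7-C5 is half changed at 64% of that stretch.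

We go on to the far part of the stretch and look once more at S1, C2, O7 and C5. 98% of the way along the stretch of the path in which the bonds change, the electronic energy at B3LYP-D3(BJ)/def2-SVP in the gas phase lies 32.0 kcal/mol below the complex of the two partners; C2-S1 measures 1.81 Å (bond order 1.01), O7-C5 measures 1.57 Å (0.83).

The path goes on beyond the point at 98% of that stretch: the energy there is still 5.5 kcal/mol above the minimum at the product end of the path. The calculation gives a -37.5 kcal/mol reaction energy between the minima at the two ends of the path, in electronic energy at B3LYP-D3(BJ)/def2-SVP in the gas phase. This step's reaction energy is better taken from ωB97M-V/def2-TZVP, which on the same geometries gives -48.0 kcal/mol.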